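The forecaster saw the structures, the bonds that change, the level, the medium and the question; the calculation's numbers stayed hidden from it. The reaction as drawn is `c1ccc([C:8]#[N+:7][S-:6])cc1.N#CC[CH:2]=[CH2:9]>>N#CC[C@@H:2]1[C:8](c2ccccc2)=[N:7][S:6][CH2:9]1`. The step drawn here, read from left to right, is a 1,3-dipolar cycloaddition of a nitrile sulfide to an alkene. Partner A is `[S-:6][N+:7]#[C:8]c1ccccc1`, which bears S6, N7 and C8, and partner B is `[CH2:9]=[CH:2]CC#N`, which bears C2 and C9. Partner A is a chain of three atoms, S6, N7 and C8, with a phenyl group on C8. Partner B carries a terminal double bond, C2-C9, with a cyanomethyl group on C2. Two bonds form, C8-C2 and S6-C9, while C8-N7 drops to a double bond and C2-C9 drops to a single bond. The product holds a five-membered ring in which nitrogen stands between sulfur and the carbon that bears the phenyl group.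

What should the transition state look like, seen from the structures alone? The forecaster pictured a large, soft sulfur with a diffuse orbital lobe, and it judged the sulfur end to set the character of the transition state. The forecaster reasoned that S6-C9 would end up as a long bond, and it expected that bond to stay stretched at the saddle point. The carbon end should be more compact, and C8-C2 should be the shorter of the two distances. The forecaster thought the dipole high in energy and weakly stabilised, and it reasoned that this should hold the barrier down. With both forming bonds long against their product values and little pyramidalisation at the alkene carbons, the transition state should be early.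

How long are the two forming bonds at the saddle point? The optimised structure has C8-C2 measuring 2.26 Å at the transition state. The forecast of 2.25 Å for C8-C2 is 0.01 Å shorter than the calculated value and counts as a hit. At the sulfur end the same structure has S6-C9 measuring 2.64 Å. The forecast of 2.55 Å for S6-C9 is 0.09 Å shorter than the calculated value and counts as a hit. For scale, the path ends with C8-C2 measuring 1.53 Å at the product end of the path and S6-C9 measuring 1.85 Å.

How far have the bonds come at that point? The charges are IAO charges and the bond orders are of Wiberg's kind, in the IAO basis, at B3LYP-D3(BJ)/def2-SVP. The saddle point carries a bond order of 0.28 for C8-C2 at the transition state and a bond order of 0.31 for S6-C9. Among the bonds already present in the partners, the same point shows a bond order of 2.13 for C8-N7 and a bond order of 1.63 for C2-C9. C8-C2 stands at 29% of its change in bond order, and S6-C9 stands at 32% of its change in bond order. At the transition state, S6-C9 and C8-C2 are about equally far along. Along the path the bonds change in one stage. The two forming bonds have made 31% of their change in bond order on average at the transition state. The blind forecast that the transition state would be early holds: the saddle point is early.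

Does charge move between the partners? The sulfur atom shows S6 with a charge of -0.09 e at the reactant end of the path and S6 with a charge of 0.07 e at the transition state. Across the partners, partner A has given up 0.06 e of charge at the transition state, and partner B has taken up 0.06 e of charge at the transition state.

What does the climb cost in energy? Unless something else is named, barriers are counted from the complex of the two partners and given in electronic energy, in the gas phase, at B3LYP-D3(BJ)/def2-TZVP//B3LYP-D3(BJ)/def2-SVP. On the cost of distortion, the electronic distortion energy of partner A at B3LYP-D3(BJ)/def2-SVP in the gas phase, 16.2 kcal/mol, is larger than that of partner B, 7.8 kcal/mol. Set against that cost stands an electronic interaction energy of -19.0 kcal/mol between the two distorted partners at the transition state at B3LYP-D3(BJ)/def2-SVP in the gas phase. On the frontier orbitals, the gap from the HOMO of partner A to the LUMO of partner B at B3LYP-D3(BJ)/def2-SVP, 5.5 eV, is smaller than the gap from the HOMO of partner B to the LUMO of partner A at B3LYP-D3(BJ)/def2-SVP, 5.8 eV.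

Where does the step end? The calculation gives a -32.3 kcal/mol reaction energy in electronic energy between the minima at the two ends of the path at B3LYP-D3(BJ)/def2-TZVP//B3LYP-D3(BJ)/def2-SVP in the gas phase.

What does a continuum medium do to the climb? The barrier, counted from the separated molecules, rises by 2.8 kcal/mol on the way from the gas phase into the SMD (solvation model based on density) continuum model of toluene, at B3LYP-D3(BJ)/def2-SVP, in electronic energy. The barrier, counted from the separated molecules, rises by 3.0 kcal/mol on the way from the gas phase into the SMD (solvation model based on density) continuum model of acetonitrile, at B3LYP-D3(BJ)/def2-SVP, in electronic energy.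

How high, then, is the barrier itself? The barrier in electronic energy above the complex of the two partners in the gas phase, always with the saddle point and the minima on both sides as optimised at B3LYP-D3(BJ)/def2-SVP, comes to 13.2 kcal/mol at B3LYP-D3(BJ)/def2-SVP, 13.3 kcal/mol at B3LYP-D3(BJ)/6-31G(d), 17.3 kcal/mol at ωB97X-D/6-311+G(d,p), 16.3 kcal/mol at ωB97X-D/def2-SVP and 14.2 kcal/mol at B3LYP-D3(BJ)/def2-TZVP. The blind forecast of 10.0 kcal/mol for the barrier in electronic energy above the complex of the two partners at B3LYP-D3(BJ)/def2-TZVP//B3LYP-D3(BJ)/def2-SVP in the gas phase lies 4.2 kcal/mol under the calculated value. This step's reaction energy is better taken from ωB97M-V/def2-TZVP, which on the same geometries gives -43.0 kcal/mol.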